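What do the drawn structures show? In `N#[C:7][CH:4](N)[C:6](N)=[O:5]` the carbon C4 bears an amino group, the cyano carbon C7, the amide carbon C6 and one hydrogen. In `C[C:4](N)([C:7]#N)[C:6](N)=[O:5]` a methyl group stands in place of that hydrogen, and nothing else differs.

Which bonds change? C4-C7 breaks and C7-O5 forms, which gives `N#[C:7][O:5]/[C:6](N)=[CH:4]/N` and `C/[C:4](N)=[C:6](/N)[O:5][C:7]#N`. C4-C6 rises to a double bond and C6-O5 drops to a single bond. The reacting atoms C4, C6, O5 and C7 make a ring of four atoms at the saddle point. The varied group sits directly on C4, an atom that gives up a bond.

What would one expect from the methyl group? The forecaster reasoned that C4 would turn electron-poor as the cyano group departs, and that a methyl group should steady such a centre by donation. It reasoned further that the methyl product should profit from its additional alkene substituent, and that the transition state would inherit part of this. The forecaster thought that a fully substituted C4 should be relieved on becoming trigonal. It thought that any hindrance of the migrating C7 by the methyl group would count for little.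

How high are the two barriers? One convention comes in here: what follows is electronic energy at B3LYP-D3/TZVP in the gas phase wherever nothing else is named, with each barrier counted from the reactant as the data set optimised it on its own. The energies are the RGD1 data set's own, at B3LYP-D3/TZVP; the set assigned each saddle point to its reaction with a trained classifier and reports no path followed from any of them at a DFT level; bond orders and charges are ours, at B3LYP-D3(BJ)/def2-SVP on the data set's geometries. On the two barriers: the blind forecast that the methyl member would have the lower barrier does not hold: the barrier in electronic energy at B3LYP-D3/TZVP in the gas phase (above the reactant as the data set optimised it on its own) for the hydrogen member, 79.0 kcal/mol, and that for the methyl member, 79.7 kcal/mol, are about the same. The calculation gives the gap directly: the barrier in electronic energy at B3LYP-D3/TZVP in the gas phase (above the reactant as the data set optimised it on its own) of the methyl member and that of the hydrogen member lie 0.7 kcal/mol apart, which counts as about the same.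

What does the saddle point of each member look like? On its position the calculation finds that the transition state is late in both members. A word on definitions comes next: bond orders are Wiberg bond orders in the IAO basis and charges are IAO charges, at B3LYP-D3(BJ)/def2-SVP on the data set's geometries. For the forming and the breaking bond and their outer atoms the calculation finds that the two members are about the same in the C7-O5 distance, the C4-C7 distance, the charge on C7 and the charge on O5, all at the transition state.

What of C4 itself, the atom that bears the varied group? The calculation finds that the charge on C4 at the transition state of the methyl member, -0.03 e, is more positive than that at the transition state of the hydrogen member, -0.20 e.

Where does each step come out in energy? The calculation finds that the reaction energy in electronic energy at B3LYP-D3/TZVP in the gas phase (between the molecules of the two sides, each as the data set optimised it on its own) for the methyl member, 35.8 kcal/mol, is lower than that for the hydrogen member, 37.5 kcal/mol.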